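In `C[N:9]([O:8][CH:6]=O)[NH2:2]` the central nitrogen N9 carries three groups: a methyl group, the amino nitrogen N2 with its two hydrogens, and the oxygen O8. O8 in turn is bonded to the formyl carbon C6, which bears one hydrogen and a doubly bonded oxygen. The products are `C[N:9]=[O:8]` and `O=[CH:6][NH2:2]`. Reading one side against the other gives the changes. The bond N2-C6 forms. The bond C6-O8 breaks, and the bond N9-N2 breaks as well. The bond N9-O8, drawn single in the reactant, rises to a double bond in the nitroso product. The atoms N9, O8, C6 and N2 are the reacting atoms, and at the transition state they form a ring of four atoms.

From the structures alone the forecaster reasoned along the lines of carbonyl chemistry. It reasoned that the amino nitrogen would act as the nucleophile and the formyl carbon as the electrophile, so that the new nitrogen-carbon bond should be made ahead of everything else. The ester oxygen was expected to leave only once that bond was substantially in place, and the forecaster thought that the nitrogen-nitrogen cleavage would ride along with this departure. The forecaster pictured a path over one barrier that would nevertheless run in two phases, addition and then the paired cleavages. The transition state was expected to be central. For the height of the barrier the forecaster argued that the small ring should be costly and that the formyl carbon should be only a moderate electrophile.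

The path is now followed from the reactant end. Two conventions apply throughout: barriers are counted from the minimum at the reactant end of the path; unless something else is named they are given in electronic energy, in the gas phase, at B3LYP-D3(BJ)/def2-SVP. In addition, the charges are IAO charges and the bond orders are of Wiberg's kind, in the IAO basis. The place to look at on the way up is the pair of bonds at C6, with the nitrogen-nitrogen bond beside them: 24% into the stretch of the path in which the bonds change, the electronic energy at B3LYP-D3(BJ)/def2-SVP in the gas phase stands at 25.8 kcal/mol above the minimum at the reactant end of the path; N2-C6 is 2.02 Å long (bond order 0.21), C6-O8 is 1.47 Å long (0.84), N9-N2 is 1.41 Å long (1.03). How do the three bonds share out the stretch? On C6-O8, the calculation shows that C6-O8 reaches half of its change at 48% of the stretch of the path in which the bonds change, and N2-C6 reaches half of its change at 50% of that stretch. For the remaining bond, N9-N2 reaches half of its change at 69% of that stretch. On the sequence at the formyl carbon: the blind forecast that N2-C6 would change before C6-O8 along the path does not hold: along the path C6-O8 and N2-C6 change together. With respect to the other breaking bond, along the path C6-O8 changes before N9-N2. The nitrogen-nitrogen cleavage thus lags behind the departure of the ester oxygen, contrary to the forecaster's guess that the two would go together. The blind forecast that the path would run in two stages does not hold: the path has a single stage.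

Where does the top of the path lie? In the calculation the transition state comes at 63% of the stretch of the path in which the bonds change. There N2-C6 is further along than N9-N2 at the transition state, and at the transition state, C6-O8 is further along than N9-N2. As to its position, the blind forecast that the transition state would be central holds: judged by how far the bond changes have come, the transition state is central. The climb to this point comes out as a 50.3 kcal/mol barrier in electronic energy above the minimum at the reactant end of the path at B3LYP-D3(BJ)/def2-SVP in the gas phase. A single-point energy on the same geometries yields a 49.8 kcal/mol barrier in electronic energy above the minimum at the reactant end of the path at ωB97M-V/def2-TZVP//B3LYP-D3(BJ)/def2-SVP in the gas phase. Concerning the height, the blind forecast of 33.0 kcal/mol for the barrier in electronic energy above the minimum at the reactant end of the path at B3LYP-D3(BJ)/def2-SVP in the gas phase lies 17.3 kcal/mol under the calculated value.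

What remains is the product end of the stretch, where the thing to look at is how the two fragments stand to one another across the former ring: 99% into the stretch of the path in which the bonds change, the electronic energy at B3LYP-D3(BJ)/def2-SVP in the gas phase stands at 14.3 kcal/mol above the minimum at the reactant end of the path; N2-C6 is 1.39 Å long (bond order 1.14), C6-O8 is 2.45 Å long (0.02), N9-N2 is 2.26 Å long (0.08).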